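`CO[CH:8]=[C:3]=O.COC(C)=[C:6]=[O:7]`

Which bonds among C8, C3, C6 and O7 have to be made, and which broken, in `CO[CH:8]=[C:3]=O.COC(C)=[C:6]=[O:7]>>CO/C(C)=[C:6]1\[C@@H:8](OC)[C:3](=O)[O:7]1`?

The step drawn here, read from left to right, is a [2+2] cycloaddition of two ketenes to a 4-alkylidene beta-lactone (the diketene type).

Which bonds are new on the product side? Two bonds form. C8-C6 joins the substituted end carbon of the left-hand ketene to the central carbon of the right-hand ketene. C3-O7 joins the central carbon of the left-hand ketene to the oxygen of the right-hand ketene.

Which bonds are gone? Both are double bonds of the reactants, and each loses its double bond. C8-C3 drops to a single bond. C6-O7 drops to a single bond as well.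

What does the product side hold? It holds one molecule with one four-membered ring. That ring runs C6, C8, C3, O7, and O7 joins back to C6. C3 is now the carbonyl carbon of a cyclic ester, with O7 as its ring oxygen.

What sits at the reacting atoms? In the left-hand ketene, a methoxy group stands on C8, and the product drawing makes C8 a stereocentre of one configuration. In the right-hand ketene, the carbon double-bonded to C6 bears a methoxy group and a methyl group, and the product drawing fixes the geometry of that double bond.

Geometries, harmonic frequencies and energies are all computed at B3LYP-D3(BJ)/def2-SVP in the gas phase; the two reaction energies told here are taken between the separate, relaxed molecules of the two sides, as the product side's energy less the reactant side's; in this class two molecules become one. For this step the calculation gives a reaction energy of -50.1 kcal/mol in electronic energy and of -45.3 kcal/mol with zero-point energy: its correction is +4.8 kcal/mol. The correction is a change in zero-point energy, the energy that every vibration keeps even at absolute zero: one molecule made from two has more vibrations than the two had together. Over all 22,029 computed steps in which two molecules become one, whatever their class, none larger than 28 non-hydrogen atoms, the median correction is +4.5 kcal/mol, four in five from +3.4 kcal/mol to +5.6 kcal/mol; a step of an unknown class can go by this: add 4.5 kcal/mol to its electronic reaction energy, give or take 1.1 kcal/mol. That count is mostly of cycloadditions, though, and a whole class of any kind can lie outside its margin. For the 134 steps counted in this class alone the correction has a median of +4.1 kcal/mol and spans +3.8 kcal/mol to +4.7 kcal/mol in four cases of five; the step told here stands over that range. The finer rule puts the reaction energy with zero-point energy of a further step of the class at its electronic reaction energy plus 4.1 kcal/mol, margin 0.6 kcal/mol (how far that range reaches from its median); a margin here is on the correction alone, not on the reaction energy's own accuracy. For this step the coarser estimate is -45.6 kcal/mol, the computed value -45.3 kcal/mol: 0.3 kcal/mol away, inside the coarser rule's margin of 1.1 kcal/mol. With the class's median instead, -50.1 kcal/mol plus 4.1 kcal/mol makes -46.0 kcal/mol, 0.7 kcal/mol away from the computed -45.3 kcal/mol, outside the class's margin of 0.6 kcal/mol; here the coarser rule comes nearer.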